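The question: for this one step, what does each available level of theory do to the barrier, and how high is the barrier at each level?

On the left of `FC(F)(F)c1cccc([N:4]=[N+:9]=[N-:2])c1.CO[C:6](C)=[CH2:5]>>CO[C@@:6]1(C)[N:2]=[N:9][N:4](c2cccc(C(F)(F)F)c2)[CH2:5]1`, N4 of the azide carries a phenyl ring with a trifluoromethyl group meta to it, N9 is the central nitrogen with the formal positive charge, and N2 is the terminal nitrogen with the formal negative charge. In the alkene, C6 carries a methoxy group and a methyl group, while C5 is a methylene end. The drawn product joins N4 to C5 and N2 to C6, so two bonds form, N4-C5 and N2-C6. N4-N9 drops to a single bond, and C5-C6 drops to a single bond. The product has a ring of five atoms: N2, N9, N4, C5 and C6.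

The step drawn here, read from left to right, is a 1,3-dipolar cycloaddition of an azide to an alkene.

At the saddle point the reacting atoms form a ring of five atoms. That saddle point and the minima on both sides were optimised at B3LYP-D3(BJ)/def2-SVP, and every other level here is a single point on those structures. What follows is electronic energy at B3LYP-D3(BJ)/def2-SVP in the gas phase, with each barrier counted from the separated molecules, wherever nothing else is named.

What does a change of level do to the barrier? The dispersion term comes first. At B3LYP-D3(BJ)/def2-SVP, in electronic energy, the D3(BJ) dispersion term lowers the barrier, counted from the separated molecules, by 6.9 kcal/mol. Next, going from B3LYP-D3(BJ)/def2-SVP to ωB97X-D/6-311+G(d,p)//B3LYP-D3(BJ)/def2-SVP, in electronic energy in the gas phase, raises the barrier, counted from the separated molecules, by 5.7 kcal/mol.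

How high, then, is the barrier at each level? In the same order of levels, one set of structures, the saddle point and the minima on both sides as optimised at B3LYP-D3(BJ)/def2-SVP, gives a barrier in electronic energy above the separated molecules in the gas phase of 19.5 kcal/mol at B3LYP-D3(BJ)/def2-SVP, 26.4 kcal/mol at B3LYP/def2-SVP and 25.2 kcal/mol at ωB97X-D/6-311+G(d,p).

What separates the two sides of the step once both are relaxed? The step carries a -25.8 kcal/mol reaction energy between the separate, relaxed molecules of the two sides, in electronic energy at B3LYP-D3(BJ)/def2-SVP in the gas phase. The same structures come out with a -19.1 kcal/mol reaction energy between the separate, relaxed molecules of the two sides, in electronic energy at B3LYP/def2-SVP//B3LYP-D3(BJ)/def2-SVP in the gas phase. The third entry is a -29.4 kcal/mol reaction energy between the separate, relaxed molecules of the two sides, in electronic energy at ωB97X-D/6-311+G(d,p)//B3LYP-D3(BJ)/def2-SVP in the gas phase.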